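`[c:2]1(ccc(F)c[cH:6]1)-[n:7]1c(n[n:4][c:9]1-[c:10]1[c:3]2c(=[O:1])[nH]c([nH]c2[nH]c(=O)[cH:8]1)=O)S`

The part that moves is the bond C9-C10, which joins a triazole ring to the pyridone ring of a fused bicycle: `[c:2]1(ccc(F)c[cH:6]1)-[n:7]1c(n[n:4][c:9]1-[c:10]1[c:3]2c(=[O:1])[nH]c([nH]c2[nH]c(=O)[cH:8]1)=O)S`. No bond forms or breaks: this is a turn about the bond linking two aromatic rings, by way of the flat form. The triazole carries a thiol group on the carbon bonded to N7, and a fluorophenyl ring sits on N7 through its ipso carbon C2, with the fluorine para to C2. On the bicycle, the carbonyl oxygen O1 sits on the ring carbon bonded to C3 and points toward the triazole. Next to the axis, N7 bears an aryl ring, N4 is bare, C3 belongs to a fused ring and C8 bears a hydrogen. Going through the plane brings N7 past C8 and N4 past C3. Geometries and energies stem from OrbMol v2 (a neural network potential).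

The forecaster, seeing only the drawing, noted that both sides of the bond carried neighbours, with O1 on the bicycle side and the aryl-bearing N7 on the triazole side. It judged that little was gained by sharing electrons across the bond, while O1 pushed away any neighbour lying in the plane, and it pictured a strongly twisted minimum. It stopped short of a fully perpendicular arrangement, reasoning that the fluorophenyl ring could lean over the electron-poor bicycle and gain some stacking and weak contacts. For the passage, it saw the fluorophenyl ring standing perpendicular to the triazole, which left only a moderate clash between C2 and H8. It judged the harsher contact to be N4 with its lone pair facing O1, electron-rich atoms held at close range. The wide exterior angles of the five-membered ring and some splaying of the bond seemed likely to relieve part of this, and no hydrogen atom was forced into that gap. Partial conjugation regained in the flat form offset a little further, and the forecaster settled on a moderate barrier.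

The potential aims to copy ωB97M-V/def2-TZVPD. The calculation follows the molecule before the turn, at the transition state and after the turn. At the transition state the twist of one ring against the other comes to 18°; it is about 60° before the turn and about 60° after the turn. The dihedral angle N7-C9-C10-C3 measures -157° in the transition state. C9-C10 keeps the value 1.48 Å from start to end. On the edge where N7 faces C8, the closest contact at the saddle point is C2···H8 at 2.33 Å; at the saddle point, where N4 meets C3, N4···O1 is down to 2.72 Å. A turn about N7-C2 comes with the motion. Barriers start from the starting minimum, as gas-phase electronic energy. The computation yields a barrier of 15.7 kcal/mol. One starting conformer underlies the barrier. The end minus the start comes to 0.0 kcal/mol, and the two count as level. The passage with N7 facing C3 was not computed. The forecast can now be set against these results. On the barrier the forecaster gave 11.0 kcal/mol, which is 4.7 kcal/mol too low. On the twist at the start the forecaster named 70°, which is about 10° too wide.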